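Reading this as I read any scheme, I start with the groups on the reacting atoms: `N#Cc1cccc([C:1]2=[C:5](C(F)(F)F)[CH2:6][N:7]=[N:4][CH2:8]2)c1>>N#Cc1cccc([C:1]([C:5](C(F)(F)F)=[CH2:6])=[CH2:8])c1.[N:7]#[N:4]`. As drawn, from left to right, this step is a retro-Diels-Alder loss of dinitrogen from a 3,6-dihydropyridazine to a diene.

The starting material is a six-membered ring of four carbons and two neighbouring nitrogens, with one carbon-carbon double bond and one nitrogen-nitrogen double bond. C1 carries a benzene ring, and that benzene ring has a cyano group meta to C1. C5, the partner of C1 in the ring double bond, carries a trifluoromethyl group. C6 and C8 are methylene carbons with two hydrogens each: C6 links C5 to N7, and C8 links C1 to N4. N7 and N4 carry no substituent.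

The product side has two molecules. One is the open-chain diene, a row of four carbons running C8, C1, C5, C6, with a methylene end at C8 and another at C6, and with C1 and C5 as its inner carbons. The other is dinitrogen, made up of N7 and N4. The bonds that are gone are C6-N7 and C8-N4, one at each end of the nitrogen pair. No pair of atoms that was unbonded in the ring is joined on the product side. Among the bonds that remain, C5-C6 rises to a double bond, C1-C8 rises to a double bond, and C1-C5 drops to a single bond. N4-N7 goes from a double bond to the triple bond of dinitrogen.

The comparison is of electronic energies in the gas phase; one set of geometries, optimised at B3LYP-D3(BJ)/def2-SVP, serves both levels; a reaction energy is the difference between the separate, relaxed molecules of the two sides. This step's reaction energy is -37.7 kcal/mol at M06-2X/def2-TZVP and -36.5 kcal/mol at ωB97M-V/def2-TZVP; the shift is +1.2 kcal/mol. Among the 345 steps counted for this class, the median shift is +1.1 kcal/mol and eight of ten fall between +0.6 kcal/mol and +1.8 kcal/mol; this step is among those counted and lies inside that span. As to a further step of the class, the class's rule gives that step's reaction energy at ωB97M-V/def2-TZVP as the one at M06-2X/def2-TZVP plus 1.1 kcal/mol; 0.7 kcal/mol is the margin, that span's farthest reach from its median; what the margin covers is the shift's spread among the counted steps, not the error of either level. This step by the rule: -37.7 kcal/mol plus 1.1 kcal/mol comes to -36.6 kcal/mol; the calculation at ωB97M-V/def2-TZVP has -36.5 kcal/mol; the difference, 0.1 kcal/mol, is inside the margin.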